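We begin at the groups flanking each moving bond, and we put both drawings on the board: `c1cc[cH:6][c:2](-[n:5]2[c:3]3[O:1]S(CCc3c([n:8]2)CCl)(=O)=O)[c:4]1Cl`, compound P, and `c1(c[c:13]([c:15](-[n:12]2[c:14]3[n:16]c(C)[nH]c(=O)c3c(C(F)(F)F)[n:10]2)[c:11](c1)[Cl:9])Cl)Cl`, compound Q. In each drawing a pyrazole nitrogen carries a chlorinated benzene ring, and that pyrazole shares an edge with a second ring. Each shows the passage of two joined aromatic rings through one plane. We mark the N5-C2 bond in compound P and the N12-C15 bond in compound Q, and we take those as our axes. Both energies and geometries were produced by a neural network potential named OrbMol v2. Next to the axis of compound P, C4 bears a chlorine, C6 bears a hydrogen, C3 belongs to a fused ring and N8 is bare. Of the four atoms beside the axis of compound Q, C13 bears a chlorine, C11 bears a chlorine, C14 belongs to a fused ring and N10 is bare. Reading the two side by side, we find the pyrazole edges alike, each with a fused ring on the carbon side and a bare nitrogen on the other. The benzene edges part ways at a single site: the hydrogen on C6 of compound P stands where compound Q carries a second chlorine. These molecules differ in more than the groups next to the axis. The fused ring of compound P holds a sulfonyl group and the ring oxygen O1, and a chloromethyl group sits on its pyrazole. Compound Q has a methyl-bearing pyrimidinone ring instead, a trifluoromethyl group on its pyrazole, and a further chlorine across the benzene ring from the axis. Which of the two pays the higher price at the top, the one with a hydrogen on the benzene edge or the one with chlorine on both? We leave that question on the board and walk compound P first. At the top C3 of compound P faces C6 and N8 faces C4. At the outset the angle between the two ring planes of compound P is about 60°, at the top 0°, at the finish about 80°. On the edge where C3 of compound P faces C6, the closest contact at the top is O1···H6 at 2.06 Å. Gas-phase electronic energy is meant, counted from the starting form. Compound P needs a climb of 8.9 kcal/mol to the saddle point for compound P. One starting conformer of each molecule was followed. The end minus the start of compound P is 0.8 kcal/mol, too little to call one the lower. The potential imitates ωB97M-V in def2-TZVPD. Now we walk compound Q along the same path on the board. At the top C14 of compound Q faces C11 and N10 faces C13. The twist of one ring against the other of compound Q goes from about 80° at the outset to 5° at the top and to about 85° at the finish. On the edge where C14 of compound Q faces C11, the closest contact at the top is N16···Cl9 at 2.80 Å. Compound Q demands a climb of 29.5 kcal/mol to the saddle point for compound Q. One saddle point was found per molecule, and more may exist. The end of compound Q lies at 0.0 kcal/mol against the start, which counts as level. We return to our open question and set the two climbs side by side. The barrier of compound Q is 20.6 kcal/mol higher than that of compound P.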